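`N#C[C@@H:2]1[C:6](=O)[CH:9]=[C:5]1c1ccc([N+](=O)[O-])cc1`

A: Start with the four-membered ring as drawn. C2 carries the cyano group and one hydrogen, and C5 carries a nitrophenyl group. C6, the ring neighbour of C2, is the carbonyl carbon. C9 carries one hydrogen and stands in a double bond to C5. The reaction reads `N#C[C@@H:2]1[C:6](=O)[CH:9]=[C:5]1c1ccc([N+](=O)[O-])cc1>>N#C/[CH:2]=[C:5](/c1ccc([N+](=O)[O-])cc1)[CH:9]=[C:6]=O`.

B: Which bonds must change? How high is the barrier to that change, and how far does the number differ from one level to another?

A: C6-C2 breaks. C6-C9 rises to a double bond, C5-C2 rises to a double bond, and C9-C5 drops to a single bond. As drawn, from left to right, this step is an electrocyclic ring opening of a cyclobutenone to a vinylketene.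

B: Where were the structures found?

A: The saddle point and the minima on both sides were optimised at B3LYP-D3(BJ)/def2-SVP in the gas phase, and each other level is a single point on those geometries. For the energies, the level is B3LYP-D3(BJ)/def2-SVP in the gas phase and the energies are given in electronic energy, unless something else is named; a barrier is counted from the reactant at its lowest located minimum.

B: Then the barrier, level by level.

A: Keeping the structures of the saddle point and of the minima on both sides as B3LYP-D3(BJ)/def2-SVP gave them, the barrier in electronic energy above the reactant at its lowest located minimum in the gas phase is 21.3 kcal/mol at B3LYP-D3(BJ)/def2-SVP, 21.9 kcal/mol at B3LYP/6-31G(d), 19.5 kcal/mol at B3LYP-D3(BJ)/def2-TZVP, 23.8 kcal/mol at M06-2X/6-311+G(d,p), 23.5 kcal/mol at M06-2X/def2-TZVP and 24.2 kcal/mol at ωB97M-V/def2-TZVP.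

B: Now the reaction energy, with the levels in the same order.

A: The calculation has a reaction energy of -6.4 kcal/mol in electronic energy between the reactant and the product, each at its lowest located minimum at B3LYP-D3(BJ)/def2-SVP in the gas phase. Next stands a reaction energy of -4.7 kcal/mol in electronic energy between the reactant and the product, each at its lowest located minimum at B3LYP/6-31G(d)//B3LYP-D3(BJ)/def2-SVP in the gas phase. Then comes a reaction energy of -8.2 kcal/mol in electronic energy between the reactant and the product, each at its lowest located minimum at B3LYP-D3(BJ)/def2-TZVP//B3LYP-D3(BJ)/def2-SVP in the gas phase.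

B: And the remaining three?

A: Here stands a reaction energy of -5.7 kcal/mol in electronic energy between the reactant and the product, each at its lowest located minimum at M06-2X/6-311+G(d,p)//B3LYP-D3(BJ)/def2-SVP in the gas phase. Beside it stands a reaction energy of -6.4 kcal/mol in electronic energy between the reactant and the product, each at its lowest located minimum at M06-2X/def2-TZVP//B3LYP-D3(BJ)/def2-SVP in the gas phase. The sixth entry is a reaction energy of -4.1 kcal/mol in electronic energy between the reactant and the product, each at its lowest located minimum at ωB97M-V/def2-TZVP//B3LYP-D3(BJ)/def2-SVP in the gas phase.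

B: Back to the barrier. How far does each level stand from the level of the geometries?

A: Set against B3LYP-D3(BJ)/def2-SVP, B3LYP/6-31G(d)//B3LYP-D3(BJ)/def2-SVP moves the barrier, counted from the reactant at its lowest located minimum, by 0.6 kcal/mol, which counts as about the same, both in electronic energy in the gas phase. Set against B3LYP-D3(BJ)/def2-SVP, B3LYP-D3(BJ)/def2-TZVP//B3LYP-D3(BJ)/def2-SVP lowers the barrier, counted from the reactant at its lowest located minimum, by 1.8 kcal/mol, both in electronic energy in the gas phase.

B: The next pair of levels, in the same order?

A: Set against B3LYP-D3(BJ)/def2-SVP, M06-2X/6-311+G(d,p)//B3LYP-D3(BJ)/def2-SVP raises the barrier, counted from the reactant at its lowest located minimum, by 2.5 kcal/mol, both in electronic energy in the gas phase. Set against B3LYP-D3(BJ)/def2-SVP, M06-2X/def2-TZVP//B3LYP-D3(BJ)/def2-SVP raises the barrier, counted from the reactant at its lowest located minimum, by 2.2 kcal/mol, both in electronic energy in the gas phase.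

B: That leaves one level.

A: Set against B3LYP-D3(BJ)/def2-SVP, ωB97M-V/def2-TZVP//B3LYP-D3(BJ)/def2-SVP raises the barrier, counted from the reactant at its lowest located minimum, by 2.9 kcal/mol, both in electronic energy in the gas phase.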